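`CC(C)[C:4]1=[CH:9][C@H:2]([B:1]2OCCO2)[CH:6]=[CH:8]1`

Let us start with what the drawing gives us. We have a five-membered carbon ring, and going round it we meet C2, C6, C8, C4 and C9. C2 carries the boryl group, a boron in its own five-membered ring with two oxygens and a two-carbon bridge, and C2 also carries one hydrogen. C6 and C9 are the ring neighbours of C2, each with one hydrogen. The isopropyl group stands on C4, and the two ring double bonds are C4-C9 and C6-C8. Here is the step as drawn: `CC(C)[C:4]1=[CH:9][C@H:2]([B:1]2OCCO2)[CH:6]=[CH:8]1>>CC(C)[C:4]1=[CH:8][C@@H:6]([B:1]2OCCO2)[CH:2]=[CH:9]1`.

Reading across, B1-C2 breaks and B1-C6 forms. C2-C9 rises to a double bond, and so does C8-C4. C6-C8 drops to a single bond, and so does C4-C9. On the right, C6 carries the boryl group and one hydrogen. The step drawn here, read from left to right, is a [1,5]-sigmatropic shift of a boryl group around a cyclopentadiene ring. The two sides of this step are mirror images of one molecule, which a drawing without stereo marks does not show: the step is degenerate.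

The saddle point and the minima on both sides are optimised at B3LYP-D3(BJ)/def2-SVP in gas phase, and the other three levels on our board are single points on those geometries. How high is this one saddle point at each level, and how far apart do the numbers stand?

One convention for all that comes: energies are given in electronic energy at B3LYP-D3(BJ)/def2-SVP in the gas phase and a barrier is counted from the reactant at its lowest located minimum, unless something else is named.

We begin by changing the basis set alone: set against B3LYP-D3(BJ)/def2-SVP, B3LYP-D3(BJ)/def2-TZVP//B3LYP-D3(BJ)/def2-SVP raises the barrier, counted from the reactant at its lowest located minimum, by 1.9 kcal/mol; both barriers are in electronic energy in the gas phase. Next on the board, set against B3LYP-D3(BJ)/def2-SVP, M06-2X/def2-TZVP//B3LYP-D3(BJ)/def2-SVP moves the barrier, counted from the reactant at its lowest located minimum, by 0.7 kcal/mol: the two values count as about the same; both barriers are in electronic energy in the gas phase. For the third level, set against B3LYP-D3(BJ)/def2-SVP, PBE0-D3(BJ)/def2-SVP//B3LYP-D3(BJ)/def2-SVP lowers the barrier, counted from the reactant at its lowest located minimum, by 3.3 kcal/mol; both barriers are in electronic energy in the gas phase.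

What, then, are the barriers themselves? With the saddle point and the minima on both sides kept as optimised at B3LYP-D3(BJ)/def2-SVP, the barrier in electronic energy above the reactant at its lowest located minimum in the gas phase comes to 13.3 kcal/mol at B3LYP-D3(BJ)/def2-SVP, 15.2 kcal/mol at B3LYP-D3(BJ)/def2-TZVP, 12.6 kcal/mol at M06-2X/def2-TZVP and 10.0 kcal/mol at PBE0-D3(BJ)/def2-SVP.

Now the two ends of the step, set against each other. We write on the board a reaction energy of 0.2 kcal/mol at B3LYP-D3(BJ)/def2-SVP in the gas phase, in electronic energy, between the reactant and the product, each at its lowest located minimum. Beside it goes a reaction energy of 0.1 kcal/mol at B3LYP-D3(BJ)/def2-TZVP//B3LYP-D3(BJ)/def2-SVP in the gas phase, in electronic energy, between the reactant and the product, each at its lowest located minimum. Then comes a reaction energy of 0.4 kcal/mol at M06-2X/def2-TZVP//B3LYP-D3(BJ)/def2-SVP in the gas phase, in electronic energy, between the reactant and the product, each at its lowest located minimum. The fourth entry is a reaction energy of 0.2 kcal/mol at PBE0-D3(BJ)/def2-SVP//B3LYP-D3(BJ)/def2-SVP in the gas phase, in electronic energy, between the reactant and the product, each at its lowest located minimum.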